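`C[SiH2:7][CH2:3]/[CH:5]=[CH:1]/Br>>C[SiH2:7][C@H:1](Br)[CH:5]=[CH2:3]`

`C[SiH2:7][CH2:3]/[CH:5]=[CH:1]/c1ccc(F)cc1>>C[SiH2:7][C@H:1](c1ccc(F)cc1)[CH:5]=[CH2:3]`

One class holds both reactions shown: taken from left to right as drawn, either one is a 1,3-silyl shift of an allylsilane.

One group is changed between the two structures: the bromine atom on C1 of the bromo member is replaced in the 4-fluorophenyl member by a 4-fluorophenyl ring, attached to C1 through a ring carbon. The left-hand side of each reaction is an open-chain allylsilane: silicon Si7, which carries a methyl group, is bonded to the methylene carbon C3, C3 is bonded to C5, and C5 is joined to C1 by a double bond. The right-hand side is an isomer with Si7 on C1 and a terminal vinyl unit made up of C5 and C3. In both the bromo member and the 4-fluorophenyl member, the right-hand side has a new bond, Si7-C1, which the left-hand side lacks. Si7-C3 is lost. C3-C5 rises to a double bond and C5-C1 drops to a single bond. The changed group sits directly on C1, an atom whose bonds change, on each side of the reaction. On the left-hand side, C1 is an alkene carbon; on the right-hand side, it is a saturated carbon bearing Si7. In the 4-fluorophenyl member, the fluorine stands further off, on the ring carbon opposite the point of attachment.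

Structures are not part of the comparison: reactants and products are those optimised at B3LYP-D3(BJ)/def2-SVP for both levels; the four reaction energies are electronic energies, computed for the gas phase; right-hand side less left-hand side, taken between the reactant and the product, each at its lowest located minimum: that is either member's reaction energy; a difference of 1.0 kcal/mol or less is too close to call; above that, the lower reaction energy is the more negative or less positive one.

At B3LYP-D3(BJ)/def2-SVP, 0.3 kcal/mol is computed as the reaction energy of the bromo member, 6.2 kcal/mol as that of the 4-fluorophenyl member; the two differ by 5.9 kcal/mol, with the bromo member the lower.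

Taken at B3LYP-D3(BJ)/def2-TZVP, the reaction energy is -0.2 kcal/mol in the bromo member's case and 5.5 kcal/mol in the 4-fluorophenyl member's: a difference of 5.7 kcal/mol, and the bromo member lies lower.

On paper, the 4-fluorophenyl member's reaction forwards and the bromo member's backwards add up to an exchange, whose energy is the 4-fluorophenyl member's reaction energy less the bromo member's.

Between B3LYP-D3(BJ)/def2-SVP and B3LYP-D3(BJ)/def2-TZVP the shifts in reaction energy are -0.5 kcal/mol for the bromo member, -0.7 kcal/mol for the 4-fluorophenyl member; that takes the difference from +5.9 kcal/mol to +5.7 kcal/mol: a change of 0.2 kcal/mol.

The count for this class covers 245 pairs built from 186 reactions: the median shift of a reaction energy is 0.5 kcal/mol in size, the median change of a difference 0.4 kcal/mol; eight in ten differences change by 0.8 kcal/mol or less; a lower member can be named at B3LYP-D3(BJ)/def2-SVP in 137 pairs: at B3LYP-D3(BJ)/def2-TZVP the same member is lower in 110, the other in none, and the call is too close in 27; this pair is part of that count.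

For one more pair from the class, the difference at B3LYP-D3(BJ)/def2-TZVP can be put equal to the one at B3LYP-D3(BJ)/def2-SVP, a rule that is off by 0.8 kcal/mol or less eight times out of ten; the ranking is kept in 110 of 137 ranked pairs; the 0.4 kcal/mol of a difference compares with 0.5 kcal/mol for a reaction energy on its own: larger, though not double; what is measured is the change of level, not the error of either level.

This pair's own difference changes by 0.2 kcal/mol between the two settings, within the rule's 0.8 kcal/mol; the ranking is the same both times: the bromo member lies lower at B3LYP-D3(BJ)/def2-SVP and at B3LYP-D3(BJ)/def2-TZVP.

How often such an estimate holds was counted on some computed cases of the class; for further cases it may hold less often.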